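`N#CC/[CH:2]=[CH:7]/[CH2:1][B:8](Cl)Cl>>N#CC[C@H:2]([CH:7]=[CH2:1])[B:8](Cl)Cl`
`FC(F)(F)c1cccc(/[CH:2]=[CH:7]/[CH2:1][B:8](Cl)Cl)c1>>FC(F)(F)c1cccc([C@@H:2]([CH:7]=[CH2:1])[B:8](Cl)Cl)c1`
As drawn, from left to right, either reaction is a 1,3-borotropic shift of an allylboron compound.

Both the cyanomethyl member and the 3-(trifluoromethyl)phenyl member are built on the same three-carbon chain, C1, C7 and C2, and both carry the same boron end: B8, with two chlorine atoms, sits on the methylene carbon C1. In each starting material, a single bond joins C1 to C7 and a double bond joins C7 to C2. C2 holds one hydrogen and the group that differs. The bond changes are the same in both reactions: B8-C2 forms, B8-C1 breaks, C1-C7 rises to a double bond and C7-C2 drops to a single bond. The changed group stands directly on C2, the atom that takes up boron. In the cyanomethyl member, that group is a methylene carrying a cyano group, with the cyano carbon one atom out from C2. In the 3-(trifluoromethyl)phenyl member, it is a benzene ring joined to C2 through one ring carbon, with a trifluoromethyl group meta to that junction, further off from the reacting atoms. Each product has boron on C2 and a vinyl group made up of C7 and C1, with C1 as its terminal methylene. In each product, C2 holds four different substituents: hydrogen, B8, C7 and the changed group.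

The energies in both media rest on the geometries optimised in the gas phase; the zero of both barriers is the reactant at its lowest located minimum; which barrier is the lower is said only for gaps over 1.0 kcal/mol; all barriers here are electronic energies from one level, B3LYP-D3(BJ)/def2-SVP. In the gas phase, the cyanomethyl member has a barrier of 24.7 kcal/mol and the 3-(trifluoromethyl)phenyl member one of 26.1 kcal/mol; the gap is 1.4 kcal/mol, and the lower barrier is the cyanomethyl member's. In a conductor-like polarizable continuum model of acetonitrile one finds a barrier of 22.1 kcal/mol for the cyanomethyl member and of 23.2 kcal/mol for the 3-(trifluoromethyl)phenyl member; the gap is 1.1 kcal/mol, and the lower barrier is the cyanomethyl member's. Between the gas phase and the conductor-like model of acetonitrile the two barriers move by -2.6 kcal/mol (the cyanomethyl member) and -2.9 kcal/mol (the 3-(trifluoromethyl)phenyl member); the gap between the two, counted as the 3-(trifluoromethyl)phenyl member's barrier less the cyanomethyl member's, changes from +1.4 kcal/mol to +1.1 kcal/mol, by 0.3 kcal/mol. With 130 pairs of 95 reactions of this class counted, barriers move by 2.6 kcal/mol in the median, gaps by 0.3 kcal/mol, each taken without its sign; in eight of ten pairs the gap moves by 0.5 kcal/mol at most; of the 88 pairs whose gap is called in the gas phase, the order in the conductor-like model of acetonitrile is the same in 82, the reverse in none and too close to call in 6; this pair is one of those counted. When a further pair of the class is taken up, the estimate of the gap in the conductor-like model of acetonitrile is the gap in the gas phase, to within 0.5 kcal/mol in eight cases of ten; against a gap's 0.3 kcal/mol, a barrier's own median move is 2.6 kcal/mol: twice as much or more; these numbers are on the change of medium alone, not on how true the continuum model is. This pair's gap moves by 0.3 kcal/mol, within the allowance of 0.5 kcal/mol; the cyanomethyl member has the lower barrier in the gas phase and in the conductor-like model of acetonitrile alike: the order holds.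

How often such an estimate holds was counted on some computed cases of the class; for further cases it may hold less often.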